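In `CC[C@H:3]1[O:2][C:9](=O)[C:7]1(C)C` the ring has four members: C3, O2, C9 and C7. C3 bears an ethyl group and one hydrogen, and it is the only ring atom with a hydrogen. C7 bears two methyl groups. C9 carries a carbonyl oxygen outside the ring, and O2 is the ring oxygen that links C9 to C3. C7-C3 and O2-C9 lie across from each other in the ring and share no atom. The step drawn here, read from left to right, is a [2+2] cycloreversion of a beta-lactone to a ketene and a carbonyl compound. The two products as drawn are `CC[CH:3]=[O:2]`, which holds C3, O2 and the ethyl group, and `C[C:7](C)=[C:9]=O`, which holds C7, C9 and the two methyl groups. C7-C3 breaks and O2-C9 breaks. C3-O2 rises to a double bond, and C7-C9 rises to a double bond.

A forecaster looking only at these structures would start from the energy balance. The forecaster reasoned that two sigma bonds would give way to two pi bonds and that the ester carbonyl arrangement would be lost. The forecaster concluded that the step would be endothermic. A step of that kind should have a late transition state with both breaking bonds already long and the new double bonds largely developed. For the sequence the forecaster argued from the reverse reaction. In that cycloaddition the carbonyl oxygen would attach to C9 first and the carbon-carbon bond would close last. Read backwards, C7-C3 should loosen first and O2-C9 should follow. The forecaster thought the separation would be polar in character, with enolate-like charge gathering at C7 beside the carbonyl. O2 would stay attached to C9 for longer. The forecaster pictured one concerted but asynchronous stage with a single transition state and no intermediate. The forecaster judged the height of the barrier from the ring type and from the endothermic balance; that balance should push it upward.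

The calculation now follows these atoms from the reactant end of the path. Barriers are counted from the minimum at the reactant end of the path; unless something else is named they are given in electronic energy, in the gas phase, at B3LYP-D3(BJ)/def2-SVP. The bond orders are of Wiberg's kind, in the IAO basis. The bonds to watch are C7-C3 and O2-C9, the two that must break. Their lengths and bond orders locate the atoms at each point of the path. 2% into the stretch of the path in which the bonds change, the electronic energy at B3LYP-D3(BJ)/def2-SVP in the gas phase stands at 16.0 kcal/mol above the minimum at the reactant end of the path; C7-C3 is 1.60 Å long (bond order 0.92), O2-C9 is 1.38 Å long (0.99).

Where along this stretch does the highest point of the path stand? The transition state lies at 70% of the stretch of the path in which the bonds change. The blind forecast that the transition state would be late holds: judged by how far the bond changes have come, the transition state is late. How high does that saddle point lie? The climb to it comes out as a barrier in electronic energy above the minimum at the reactant end of the path at B3LYP-D3(BJ)/def2-SVP in the gas phase that comes to 55.6 kcal/mol. A second estimate of that climb is a barrier in electronic energy above the minimum at the reactant end of the path at ωB97M-V/def2-TZVP//B3LYP-D3(BJ)/def2-SVP in the gas phase that comes to 60.9 kcal/mol. On this height, the blind forecast of 48.0 kcal/mol for the barrier in electronic energy above the minimum at the reactant end of the path at B3LYP-D3(BJ)/def2-SVP in the gas phase lies 7.6 kcal/mol under the calculated value.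

How do the two breaking bonds compare in their progress? C7-C3 is half changed at 58% of the stretch of the path in which the bonds change. O2-C9 is half changed at 66% of that stretch. As to the sequence, the blind forecast that C7-C3 would change before O2-C9 along the path has the numbers leaning its way: they put C7-C3 ahead, though not by enough on every measure for a firm call. And how many stages does the path have? The forecast that the path would run in one stage holds: the path has a single stage.

The final point to look at lies beyond the saddle point, and the two ring bonds are again the ones to read. 98% into the stretch of the path in which the bonds change, the electronic energy at B3LYP-D3(BJ)/def2-SVP in the gas phase stands at 44.0 kcal/mol above the minimum at the reactant end of the path; C7-C3 is 2.68 Å long (bond order 0.05), O2-C9 is 2.27 Å long (0.07). The point at 98% of that stretch is not the path's end: its energy stands 15.5 kcal/mol above the minimum at the product end of the path. The calculation gives a reaction energy of 28.5 kcal/mol in electronic energy between the minima at the two ends of the path at B3LYP-D3(BJ)/def2-SVP in the gas phase.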